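Which bonds form and which break, and how can anyone tell from the drawing alone? `C/[CH:9]=[CH:10]\N.[H]/N=[C:11](\C)[OH:4]>>[H]/N=[C:11](\C)[C@@H:10](N)[C@@H:9](C)[OH:4]`. That drawing is the first reaction, and nothing in it is taken on trust here. On the left, C9 and C10 are joined by a double bond. C9 carries a methyl group and C10 carries an amino group. Beside that molecule stands a reactant in which C11 carries a methyl group, a hydroxyl group through O4, and a double bond to a nitrogen that bears a hydrogen. Across the arrow, C11 is bonded to C10 and O4 is bonded to C9. Read bond by bond, that makes four changes: C11-C10 forms, O4-C9 forms, C11-O4 breaks, and C10-C9 drops to a single bond. Is O4 really gone from C11? Count the neighbours in the product: C11 has its methyl group, its nitrogen and C10, while O4 has C9 and its own hydrogen. The hydroxyl hydrogen stays on O4, and the hydrogen on nitrogen stays on nitrogen. What stands at the end that was absent at the start is an unbranched chain of five carbons: a methyl group, C11, C10, C9 and a methyl group. Along that chain, C11 bears the double bond to nitrogen, C10 the amino group and C9 the hydroxyl group. C9, C10, C11 and O4 are the reacting atoms, and at the transition state they form a ring of four atoms.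

And the second reaction? `CC(C)(N)[N:12]=[C:6]=O.C[CH3:5]>>CC(C)(N)[NH:12][C:6](=O)[CH2:5]C`. Here the reactant on the left has a carbon bearing two methyl groups and an amino group, and that carbon is bonded to N12. N12 is joined by a double bond to C6, and C6 by a double bond to an oxygen: an isocyanate group. Beside it stands ethane, with C5 as one of its carbons and H5 as one of the hydrogens on C5. Across the arrow, the former H5 is bonded to N12, and C5 is bonded to C6. Read the same way, that again makes four changes: C5-C6 forms, N12-H5 forms, C5-H5 breaks, and N12-C6 drops to a single bond. The neighbours pass the same check: N12 has the former H5, C6 and the carbon with the two methyl groups, and C6 has N12, C5 and its oxygen. New at the end is an amide group, with an ethyl group on C6 and a hydrogen on N12. The amino group and the two methyl groups are the same on both sides of the arrow. C5, C6, N12 and H5 are the reacting atoms, and at the transition state they too form a ring of four atoms.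

Laid side by side, the two drawings share a plan. In each reaction a carbon-carbon bond forms, a second new bond forms among the reacting atoms, one bond among them breaks, and a double bond ends as a single bond. The atom that changes places differs: an oxygen in the first reaction, a hydrogen in the second. A sceptic then goes through the changing bonds element by element, and in the second reaction a hydrogen is among the atoms whose bonds form or break, in the first reaction none is; both start from two molecules and end as one; the two are paired because their electronic barriers lie within 5.0 kcal/mol, their heavy atoms within three, they share no molecule and are not of one class.

Read the two drawings once more for their groups. The first reaction opens a carbon-carbon double bond that bears an amino group on one carbon and a methyl group on the other. The second reaction opens a nitrogen-carbon double bond inside an isocyanate group, and its other reactant is ethane, a hydrocarbon with single bonds alone. The first product holds a carbon-nitrogen double bond and a hydroxyl group, and the second product holds an amide group.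

All barriers here stand at ωB97M-V/def2-TZVP on geometries from B3LYP-D3(BJ)/def2-SVP in the gas phase; each barrier is counted from the separated molecules. Zero-point and thermal terms come from a frequency calculation at B3LYP-D3(BJ)/def2-SVP, at 298.15 K. The barrier of the first reaction, kind by kind, in kcal/mol: 62.8 (electronic energy), 63.0 (with zero-point energy), 61.9 (enthalpy), 76.5 (free energy, harmonic, 1 atm), 74.7 (free energy, low modes after Grimme, 1 M). From electronic energy to free energy, the second reaction's barrier in kcal/mol reads 67.2 (electronic energy), 65.0 (zero-point energy added), 64.3 (enthalpy), 75.9 (free energy, harmonic, 1 atm), 74.2 (free energy, low modes after Grimme, 1 M). From 1 atm to 1 M both free-energy barriers fall by 1.9 kcal/mol at 298.15 K (RT ln 24.46): in each reaction two molecules become one saddle point. Apart from the standard state, the last step moves the first reaction's barrier by about 0.0 and the second's by about +0.1 kcal/mol: the low modes' treatment after Grimme.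

The second reaction's barrier is the higher by 4.4 kcal/mol in electronic energy; in free energy (low modes after Grimme, 1 M) no more than 1.0 kcal/mol lies between the two. Step by step, the first reaction's barrier less the second's changes by +2.4 with zero-point energy, by -0.4 on the way to enthalpy, by +3.0 on the way to free energy and by -0.1 kcal/mol in the last step: together +4.9 kcal/mol, from -4.4 kcal/mol in electronic energy to +0.5 kcal/mol in free energy (low modes after Grimme, 1 M); a plus raises the first reaction's barrier against the second's. Of the four steps the step to free energy moves the gap most; that step leads in 42 of every 100 pairs of this kind (a hydrogen at the changing bonds in one reaction alone; both from two molecules to one) chosen as this one is, computed alike, in which one step leads at all. From enthalpy to free energy (harmonic, 1 atm) the first reaction's barrier shifts by +14.6 and the second reaction's by +11.6 kcal/mol; 3.0 kcal/mol lies between the two steps, and the higher one is the first reaction's. The first reaction's step from enthalpy to free energy (harmonic, 1 atm), +14.6 kcal/mol, by its parts: +10.7 from translation, +6.0 from rotation, -2.1 kcal/mol from vibrations. The second reaction: translation +10.5, rotation +4.3, vibrations -3.2 kcal/mol: together the step of +11.6 kcal/mol from enthalpy to free energy (harmonic, 1 atm). 1.9 kcal/mol from the motion of whole molecules (translation and rotation) and, the same way, 1.1 kcal/mol from the vibrations make up the gap between the two steps; in 82 of 100 pairs of this kind in which this step leads the larger of the two differences comes from the motion of whole molecules. In this pair, as in 67 of 100 of its kind, the lower zero-point step is that of the reaction with a hydrogen among the atoms whose bonds form or break; here every pair of the kind is counted, whichever step leads, and only the two zero-point steps are compared.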